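In the step `C[C:2]1=[CH:5][CH:1]2C(C[C:9]2=O)C1>>C[C:2]12CC(C[C:9]1=O)[CH:1]=[CH:5]2`, a methyl group sits on the alkene carbon C2, one hydrogen sits on the alkene carbon C5, and C1, next to C5, bears one hydrogen and the ketone carbon C9. Steps of two public data sets, computed anew, with the same pattern of forming, breaking and order-changing bonds between the same elements make up its class. The reactant is a fused bicyclic ketone. Its five-membered ring, a cyclopentene, holds C2, C5, C1, a methine carbon and a methylene carbon. Its four-membered ring, a cyclobutanone, holds C1, C9, a second methylene carbon and that same methine carbon. The two rings share the bond between C1 and the methine carbon, which places C1 at the ring fusion, with the alkene on one side and the carbonyl group on the other. C9 bears the oxygen, the second methylene carbon and C1. The reacting atoms are C2, C5, C1 and C9, and at the saddle point they form a ring of four atoms. C9-C1 breaks, and C2-C9 forms in the same step. C2-C5 drops to a single bond, and C5-C1 rises to a double bond. No hydrogen changes its carbon, and the oxygen stays on C9. The product is a bridged bicyclic ketone with the four-membered ring gone. C2 is now a quaternary bridgehead bearing the methyl group and the new bond to the carbonyl carbon, and the former methine carbon is the other bridgehead. Three bridges join these two carbons: the first methylene carbon alone, the new alkene C5-C1, with one hydrogen on each carbon, and the pair of C9 and the second methylene carbon. On geometries from B3LYP-D3(BJ)/def2-SVP throughout: electronic energies in the gas phase, with barriers from the minimum at the reactant end of the path. -1.1 kcal/mol: by so much this step's barrier moves from B3LYP/def2-SVP, 50.1 kcal/mol, to B3LYP-D3(BJ)/def2-SVP, 49.0 kcal/mol. Of its class 808 steps are computed alike: for them that move has a median of -0.4 kcal/mol, and eight of ten lie between -1.4 kcal/mol and +0.4 kcal/mol: this step lies inside that span. The class's median move, -0.4 kcal/mol, is small: what counts on a next step of this class computed alike is the allowance: the barrier at B3LYP/def2-SVP with the median added came within 1.0 kcal/mol of the barrier at B3LYP-D3(BJ)/def2-SVP in eight of ten or more of these steps. For this step the sum is 49.7 kcal/mol and the barrier at B3LYP-D3(BJ)/def2-SVP 49.0 kcal/mol: 0.7 kcal/mol apart, within the allowance; taken as it is, the barrier at B3LYP/def2-SVP misses that at B3LYP-D3(BJ)/def2-SVP by 1.1 kcal/mol; this step is itself among the 808 steps counted.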